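Here is the step as drawn: `C[C:3]1=[C:8](C)[C@H:5](C2OCCO2)[C:6]1=O>>C[C:3](/[C:8](C)=[CH:5]/C1OCCO1)=[C:6]=O`. One bond has to break, C6-C5, and with it the four-membered ring of the reactant opens. C6-C3 rises to a double bond, so C6 ends up as the middle carbon between C3 and the oxygen. C8-C5 rises to a double bond as well. C3-C8 drops to a single bond. As drawn, no bond forms between atoms that were apart. The methyl groups on C3 and C8 stay where they are, and so does the five-membered ring with two oxygen atoms on C5.

As drawn, from left to right, this step is an electrocyclic ring opening of a cyclobutenone to a vinylketene.

A chemist reading this wants a price for the step. The saddle point and the minima on both sides were optimised at B3LYP-D3(BJ)/def2-SVP, and every other level here is a single point on those geometries. How high is the barrier at the level that found the structures? What energy separates the two sides? And how far does each answer differ from one level to the next?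

Barriers are counted from the reactant at its lowest located minimum; unless something else is named they are given in electronic energy, in the gas phase, at B3LYP-D3(BJ)/def2-SVP. For the geometry's own level, the calculation arrives at a 27.8 kcal/mol barrier in electronic energy above the reactant at its lowest located minimum at B3LYP-D3(BJ)/def2-SVP in the gas phase. Between the two sides it has a 6.9 kcal/mol reaction energy in electronic energy between the separate, relaxed molecules of the two sides at B3LYP-D3(BJ)/def2-SVP in the gas phase. Those two figures are the reference for everything that comes next.

Now take the single points one name at a time. The first single point yields a 28.9 kcal/mol barrier in electronic energy above the reactant at its lowest located minimum at B3LYP/6-31G(d)//B3LYP-D3(BJ)/def2-SVP in the gas phase. For the two sides it returns an 8.1 kcal/mol reaction energy in electronic energy between the separate, relaxed molecules of the two sides at B3LYP/6-31G(d)//B3LYP-D3(BJ)/def2-SVP in the gas phase. Set against B3LYP-D3(BJ)/def2-SVP, B3LYP/6-31G(d)//B3LYP-D3(BJ)/def2-SVP raises the barrier, counted from the reactant at its lowest located minimum, by 1.1 kcal/mol, both in electronic energy in the gas phase.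

Now B3LYP-D3(BJ)/def2-TZVP, which keeps the name of the reference level and changes its basis set. The climb comes out as a 26.0 kcal/mol barrier in electronic energy above the reactant at its lowest located minimum at B3LYP-D3(BJ)/def2-TZVP//B3LYP-D3(BJ)/def2-SVP in the gas phase. The two sides are separated by a 4.0 kcal/mol reaction energy in electronic energy between the separate, relaxed molecules of the two sides at B3LYP-D3(BJ)/def2-TZVP//B3LYP-D3(BJ)/def2-SVP in the gas phase. Set against B3LYP-D3(BJ)/def2-SVP, B3LYP-D3(BJ)/def2-TZVP//B3LYP-D3(BJ)/def2-SVP lowers the barrier, counted from the reactant at its lowest located minimum, by 1.8 kcal/mol, both in electronic energy in the gas phase.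

The next name brings two basis sets. With the first of them the step costs a 30.7 kcal/mol barrier in electronic energy above the reactant at its lowest located minimum at M06-2X/6-31G(d)//B3LYP-D3(BJ)/def2-SVP in the gas phase. Its two sides stand at an 8.1 kcal/mol reaction energy in electronic energy between the separate, relaxed molecules of the two sides at M06-2X/6-31G(d)//B3LYP-D3(BJ)/def2-SVP in the gas phase. Set against B3LYP-D3(BJ)/def2-SVP, M06-2X/6-31G(d)//B3LYP-D3(BJ)/def2-SVP raises the barrier, counted from the reactant at its lowest located minimum, by 2.9 kcal/mol, both in electronic energy in the gas phase.

What about M06-2X/6-311+G(d,p)? The single point delivers a 29.1 kcal/mol barrier in electronic energy above the reactant at its lowest located minimum at M06-2X/6-311+G(d,p)//B3LYP-D3(BJ)/def2-SVP in the gas phase. For the two sides there is a 5.9 kcal/mol reaction energy in electronic energy between the separate, relaxed molecules of the two sides at M06-2X/6-311+G(d,p)//B3LYP-D3(BJ)/def2-SVP in the gas phase. Set against B3LYP-D3(BJ)/def2-SVP, M06-2X/6-311+G(d,p)//B3LYP-D3(BJ)/def2-SVP raises the barrier, counted from the reactant at its lowest located minimum, by 1.3 kcal/mol, both in electronic energy in the gas phase.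

That leaves one last name. The price of the step is now a 30.9 kcal/mol barrier in electronic energy above the reactant at its lowest located minimum at ωB97X-D/def2-TZVP//B3LYP-D3(BJ)/def2-SVP in the gas phase. Its two sides come with an 8.7 kcal/mol reaction energy in electronic energy between the separate, relaxed molecules of the two sides at ωB97X-D/def2-TZVP//B3LYP-D3(BJ)/def2-SVP in the gas phase. Set against B3LYP-D3(BJ)/def2-SVP, ωB97X-D/def2-TZVP//B3LYP-D3(BJ)/def2-SVP raises the barrier, counted from the reactant at its lowest located minimum, by 3.2 kcal/mol, both in electronic energy in the gas phase.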